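Which bonds have to be made and which have to be given up, by their atom labels, in `CC(C)[C:8](C)=[C:2]=O.FC(F)[CH:5]=[O:7]>>CC(C)[C@:8]1(C)[C:2](=O)[O:7][C@@H:5]1C(F)F`? The step drawn here, read from left to right, is a [2+2] cycloaddition of a ketene with a carbonyl compound to a beta-lactone. Start on the left side, where you have two separate molecules. The ketene `C[C:8](=[C:2]=O)C(C)C` has C8 double-bonded to C2, and C2 is the central carbon of the ketene unit. What sits on C8? You find a methyl group and an isopropyl group there, and no hydrogen. The partner `[O:7]=[CH:5]C(F)F` is an aldehyde, with C5 double-bonded to O7, and C5 bears one hydrogen and a difluoromethyl group. What do you have to make? Two bonds form: C8-C5 joins the substituted ketene carbon to the aldehyde carbon, and C2-O7 joins the central ketene carbon to the aldehyde oxygen. What do you have to give up? C8-C2 drops to a single bond, and C5-O7 drops to a single bond, so each of those atom pairs stays joined. On the right side you have one molecule, `CC(C)[C@:8]1(C)[C:2](=O)[O:7][C@@H:5]1C(F)F`, and it contains a four-membered ring. How is the product drawn at the new carbon-carbon bond? C8 and C5 are both stereocentres, each with a specified configuration. Both reaction energies are differences between the separate, relaxed molecules of the two sides, product side less reactant side; the geometries, the harmonic frequencies and the energies all come from one level, B3LYP-D3(BJ)/def2-SVP in the gas phase; the class is one in which two molecules become one; free energies are for ideal gases at 298.15 K, each species at 1 atm. The electronic reaction energy of this step, -39.8 kcal/mol, becomes -20.2 kcal/mol in free energy: the correction amounts to +19.6 kcal/mol. The entropy term alone comes to +16.0 kcal/mol: the product is one molecule where two moved and turned freely, and that motion is now vibration; the remaining +3.6 kcal/mol of the correction comes from zero-point energy and thermal enthalpy. Whatever the class, over 22,021 computed steps in which two molecules become one, the largest with 28 non-hydrogen atoms, the correction has a median of +18.1 kcal/mol, and four in five lie between +16.1 kcal/mol and +19.7 kcal/mol; so a step of no known class is estimated by its electronic reaction energy plus 18.1 kcal/mol, with 2.0 kcal/mol as the margin. That count is mostly of cycloadditions, though, and a whole class of any kind can lie outside its margin, often at about 15 kcal/mol. Counting this class alone, 383 steps give a median correction of +18.2 kcal/mol, four in five between +17.1 kcal/mol and +19.0 kcal/mol; this step's own correction lies over that range. The class's rule gives a further step's reaction energy in free energy as its electronic reaction energy plus 18.2 kcal/mol, give or take 1.1 kcal/mol (how far that range reaches from its median); it is the correction's spread that the margin measures: how accurate the reaction energy is at this level is another matter. On this step, by the count of molecules alone, -39.8 kcal/mol plus 18.1 kcal/mol gives -21.7 kcal/mol, 1.5 kcal/mol from the computed -20.2 kcal/mol: inside the count's margin of 2.0 kcal/mol. The class's rule on this step: -39.8 kcal/mol plus 18.2 kcal/mol gives -21.6 kcal/mol, 1.4 kcal/mol from the computed -20.2 kcal/mol, outside the class's margin of 1.1 kcal/mol; here the class's rule comes nearer.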